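The forecaster thought of an electron-poor ring meeting an electron-rich alkene on seeing the structures: `c1(NC(=O)c2ccc(-[c:3]3[n:8][n:4][c:2](C)[n:1][n:5]3)cc2)n(/C(=N/c2ccccc2)S)ncn1.O(C)[CH:11]=[CH2:9]>>C(/n1c(NC(c2ccc([C@@:3]34[N:8]=[N:4][C@@:2]([C@H:11](OC)[CH2:9]4)(C)[N:1]=[N:5]3)cc2)=O)ncn1)(S)=N\c1ccccc1`. The forecaster was shown the structures, the bonds that change, the method and the questions, and no number.

This is a cycloaddition of an alkene to a tetrazine, as far as the bicycle that still holds nitrogen.

What is there to read off the drawing? The six-membered ring of the substrate holds C2, N4, N8, C3, N5 and N1. C2 bears the methyl group and C3 bears the aryl ring. In the methyl vinyl ether, C11 bears the methoxy group and C9 is the terminal carbon. Two bonds form: C3-C9 and C2-C11. The product is drawn with N4-N8 and N5-N1 as double bonds, while C9-C11 drops from a double to a single bond.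

Which new bond should be the shorter at the transition state? The forecaster reasoned that the methoxy group would place the highest occupied orbital density mainly on C9. It reasoned that C9 would attack C3, because the amide at the para position of the aryl ring should make C3 the more electrophilic ring carbon. The forecaster judged that the donating methyl group would weaken C2 as an acceptor. The forecaster reasoned that C11 would take on some oxocarbenium character and that C2-C11 would be the slower bond to form. The forecaster expected C3-C9 to be clearly shorter than C2-C11. It reasoned too that a reactant-like transition state should keep both bonds long.

How high should the barrier be? The forecaster reasoned that bending the tetrazine ring out of plane would carry a cost. It thought the methyl group and the aryl conjugation would raise that cost slightly. It thought too that the methoxy donation and the acceptor-bearing aryl ring would lower it. In the forecaster's view attractive dispersion between the partners should offset part of the distortion.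

What does the calculation give for the energies?

Behind structures and energies stands a neural network potential named OrbMol v2. The potential was fitted to ωB97M-V/def2-TZVPD. Energies and geometries both carry a correction from a small network taught on related steps at the potential's target DFT level. The scale is gas-phase electronic energy, from the separate molecules.

The step carries a -16.9 kcal/mol reaction energy between the separate, relaxed molecules of both sides. Between the two sides stands a barrier of 15.5 kcal/mol. The blind forecast of 10.0 kcal/mol for the barrier ended up 5.5 kcal/mol too low. The path was followed from a single initial conformer.

What do the bonds look like at the transition state? GFN2-xTB provided charges and Wiberg bond orders. On the alkene side stands C9-C11 with a bond order of 1.43 in the transition state. The ring carbon C3 has N8-C3 with a bond order of 1.19 and C3-N5 with a bond order of 1.17. The ring carbon C2 has C2-N4 with a bond order of 1.24 and C2-N1 with a bond order of 1.24. Between the nitrogens come N4-N8 with a bond order of 1.54 and N5-N1 with a bond order of 1.56. The two new bonds appear as C3-C9 with a bond order of 0.41 and C2-C11 with a bond order of 0.26.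

And how long are those two new bonds? The product has them as single bonds, with C3-C9 of length 1.55 Å at the product end and C2-C11 measuring 1.56 Å at the path's end.

The optimised saddle structure has a C3-C9 separation of 2.00 Å at the saddle. The forecast of 2.08 Å for C3-C9 lay 0.08 Å too long.

The other new bond appears as C2-C11 measuring 2.20 Å in the transition structure. The forecast of 2.42 Å for C2-C11 was 0.22 Å too long.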